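Across the reaction as drawn, `C[CH2:7][C@H:1](CC=O)[N+:9](C)(C)[O-:8]>>C/[CH:7]=[CH:1]/CC=O.C[N:9](C)[OH:8]`, the bonds to be made and broken are these: H7-O8 forms, H7-C7 breaks and C1-N9 breaks. In the same step C7-C1 rises to a double bond.

The reactant `C[CH2:7][C@H:1](CC=O)[N+:9](C)(C)[O-:8]` is an open chain. Its positively charged nitrogen, N9, is bonded to C1, to two methyl groups and to the negatively charged oxygen O8. C7 is the neighbour of C1; it carries a methyl group and, among its hydrogens, H7. The reacting atoms therefore make one continuous sequence: O8 is bonded to N9, N9 to C1, C1 to C7 and C7 to H7, and the new bond from H7 to O8 joins the two ends of that sequence. One molecule gives two. The first product is `C/[CH:7]=[CH:1]/CC=O`, with its new double bond between C7 and C1. The second is `C[N:9](C)[OH:8]`, in which the nitrogen and the oxygen have lost their formal charges and O8 bears the former H7. C1 is drawn as a stereocentre in each reactant, and in each product it is a carbon of the double bond.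

Around the reacting atoms the four members are drawn alike. The difference lies on the other side of C1, which carries a methylene group, and the varied group stands on that methylene. The series consists of the formyl member `C[CH2:7][C@H:1](CC=O)[N+:9](C)(C)[O-:8]`, the trifluoromethyl member `C[CH2:7][C@@H:1](CC(F)(F)F)[N+:9](C)(C)[O-:8]`, the difluoromethyl member `C[CH2:7][C@H:1](CC(F)F)[N+:9](C)(C)[O-:8]` and the ethyl member `CCC[C@@H:1]([CH2:7]C)[N+:9](C)(C)[O-:8]`. In every case C1 lies between the methylene and C7 in the chain, and the varied group is bonded to none of H7, C7, N9 or O8. The methylene stays in the product, next to C1 of the new double bond.

As drawn, the groups fall into three kinds. Two place fluorine on the carbon attached to the methylene, three fluorine atoms in the trifluoromethyl group and two in the difluoromethyl group. One has a carbon-oxygen double bond at that position. One consists of carbon and hydrogen alone.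

The drawings leave several questions open. How high is the barrier in each member? Does the energy of the overall change vary from member to member? And what do the transition states look like when the varied group is changed?

The energies need their terms: the level is ωB97M-V/def2-TZVP//B3LYP-D3(BJ)/def2-SVP in the gas phase, the energies are given in electronic energy and a barrier is counted from the reactant at its lowest located minimum, unless something else is named. The four barriers then stand, in rising order of the barrier in electronic energy above the reactant at its lowest located minimum at ωB97M-V/def2-TZVP//B3LYP-D3(BJ)/def2-SVP in the gas phase: the ethyl member, 26.5 kcal/mol, and the difluoromethyl member, 26.6 kcal/mol, and the trifluoromethyl member, 26.7 kcal/mol, about the same; the formyl member, 29.4 kcal/mol. Beside a range of 2.9 kcal/mol between the lowest and the highest value of the barrier in electronic energy above the reactant at its lowest located minimum at ωB97M-V/def2-TZVP//B3LYP-D3(BJ)/def2-SVP in the gas phase in the series stands a range of 4.4 kcal/mol between the lowest and the highest value of the barrier in electronic energy above the reactant at its lowest located minimum at B3LYP-D3(BJ)/def2-SVP in the gas phase in the series.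

Now the overall change. What does each member's reaction energy come to? In rising order of the reaction energy in electronic energy between the separate, relaxed molecules of the two sides at ωB97M-V/def2-TZVP//B3LYP-D3(BJ)/def2-SVP in the gas phase: the trifluoromethyl member, 2.6 kcal/mol, and the difluoromethyl member, 3.3 kcal/mol, and the ethyl member, 3.4 kcal/mol, about the same; the formyl member, 6.0 kcal/mol.

The remaining questions concern the transition states themselves, and progress along the bonds needs terms of its own: bond orders are Wiberg bond orders in the IAO basis, at B3LYP-D3(BJ)/def2-SVP. Which distances does each structure have, how evenly do the bonds change, and how far have they come?

Start with the group that carries the carbon-oxygen double bond. The optimised structure has 1.30 Å for H7-O8 and 1.31 Å for H7-C7 and 2.14 Å for C1-N9 at the transition state of the formyl member and a synchronicity of 0.93 at the transition state of the formyl member. H7-C7 and H7-O8 are about equally far along at the transition state of the formyl member, and the three forming and breaking bonds have made 51% of their change in bond order on average at the transition state of the formyl member.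

The group of carbon and hydrogen alone comes next. Here the geometry has 1.30 Å for H7-O8 and 1.31 Å for H7-C7 and 2.14 Å for C1-N9 at the transition state of the ethyl member and a synchronicity of 0.93 at the transition state of the ethyl member. H7-C7 and H7-O8 are about equally far along at the transition state of the ethyl member, and the three forming and breaking bonds have made 52% of their change in bond order on average at the transition state of the ethyl member.

With fluorine in the group, the calculation locates 1.30 Å for H7-O8 and 1.30 Å for H7-C7 and 2.14 Å for C1-N9 at the transition state of the trifluoromethyl member, alongside 1.29 Å for H7-O8 and 1.31 Å for H7-C7 and 2.13 Å for C1-N9 at the transition state of the difluoromethyl member. A synchronicity of 0.92 at the transition state of the trifluoromethyl member stands beside a synchronicity of 0.93 at the transition state of the difluoromethyl member. H7-C7 and H7-O8 are about equally far along at the transition state of the trifluoromethyl member, and the three forming and breaking bonds have made 51% of their change in bond order on average at the transition state of the trifluoromethyl member. H7-C7 and H7-O8 are about equally far along at the transition state of the difluoromethyl member, and the three forming and breaking bonds have made 50% of their change in bond order on average at the transition state of the difluoromethyl member.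

Seen over the whole series, the transition state is central in all four members.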